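Which bonds change when this substituted cyclobutenone opens, and what does each reacting atom carry at the end?

Start with the groups as drawn: an isopropyl group and a methyl group sit on neighbouring ring carbons, a carbonyl oxygen sits on a third ring carbon, and the fourth carries hydrogen alone: `CC(C)[C:2]1=[CH:4][C:9](=O)[C@H:7]1C>>CC(C)/[C:2]([CH:4]=[C:9]=O)=[CH:7]/C`.

The step drawn here, read from left to right, is an electrocyclic ring opening of a cyclobutenone to a vinylketene.

Take the reactant slowly, with the labels in view. It contains a four-membered ring of carbon atoms. C2 carries the isopropyl group and is joined by a double bond to C4, which bears one hydrogen. C4 is joined by a single bond to C9, the carbonyl carbon. C9 is joined by a single bond to C7, and C7 closes the ring back to C2, also by a single bond. C7 is the stereocentre of the molecule: it carries the methyl group and one hydrogen.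

Now the changes. Four bonds are involved, all of them bonds of the ring. C9-C7 breaks, and it is the one bond that is lost outright. C9-C4 rises to a double bond. C2-C7 rises to a double bond. C4-C2 drops to a single bond.

The product is an open chain with no ring left. C9 now carries double bonds to both C4 and its oxygen, which makes up the ketene end. C7 has ceased to be a stereocentre: it is now an alkene carbon, and as drawn its methyl group stands on the same side of the C2-C7 double bond as C4.

Counted from the reactant at its lowest located minimum; in this class one molecule passes through the saddle point; all at B3LYP-D3(BJ)/def2-SVP in the gas phase, the geometries and harmonic frequencies too.

Zero-point energy is what a molecule's vibrations keep at absolute zero; a barrier takes in its change from starting point to saddle point.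

In electronic energy 29.9 kcal/mol, with zero-point energy 28.4 kcal/mol: this reaction's correction comes to -1.5 kcal/mol.

606 reactions of the class are counted: their median correction is -1.7 kcal/mol, and four of five run from -1.9 kcal/mol to -1.5 kcal/mol.

Among these reactions a correction of -1.7 kcal/mol brought the electronic barrier to the one with zero-point energy, within a margin of 0.2 kcal/mol, in at least four cases in five.

29.9 kcal/mol less 1.7 kcal/mol leaves 28.2 kcal/mol; computed: 28.4 kcal/mol; the gap, 0.2 kcal/mol, lies inside the margin.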